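The bonds to make and break in `Fc1ccc([C:5]#[N+:9][N-:8][C:4]2=[C:2]([CH3:7])CCC2)cc1>>Fc1ccc(/[CH:5]=[N:9]/[N:8]=[C:4]2/CCC[C:2]2=[CH2:7])cc1` are H7-C5, which forms, and H7-C7, which breaks. The step drawn here, read from left to right, is a [1,6] shift of hydrogen from a methyl group, cis to the dipole on the far carbon of the vinyl group, to the nitrile carbon of an N-vinyl nitrile imine, giving an azine. This shift is one of two rival steps of this nitrile imine, and this calculation does not show it to beat the other, ring closure to a 4H-pyrazole. The reactant `[CH3:7][C:2]1=[C:4]([N-:8][N+:9]#[C:5]c2ccc(F)cc2)CCC1` carries its dipole along the chain C5, N9, N8. C5 is bonded to a para-fluorophenyl group and joined by a triple bond to N9, which bears the formal positive charge. N8 bears the formal negative charge and is singly bonded to N9 and to C4. C4 is a member of a five-membered carbocycle, and its ring double bond runs to C2. C2 bears the methyl group C7, the source of H7, and the remaining three ring members are methylene groups linking C2 back to C4. Written out, the chain that H7 has to span runs C7, C2, C4, N8, N9, C5. C7 starts with three hydrogens and C5 with none. In the product `[CH2:7]=[C:2]1CCC/[C:4]1=[N:8]/[N:9]=[CH:5]/c1ccc(F)cc1` both formal charges are gone. C5 now bears the former H7 and the aryl group and has a double bond to N9, C4 has a double bond to N8, C2-C4 drops to a single bond, and C2-C7 rises to a double bond, which makes C7 an exocyclic methylene group on the ring. Counted from the reactant at its lowest located minimum: electronic energies, gas phase, geometries from B3LYP-D3(BJ)/def2-SVP throughout. This step's barrier is 27.3 kcal/mol at B3LYP/def2-SVP and 24.6 kcal/mol at B3LYP-D3(BJ)/def2-SVP: it moves by -2.7 kcal/mol. The class's own record, 99 steps computed alike: a median move of -2.5 kcal/mol, eight of ten from -3.3 kcal/mol to -0.9 kcal/mol: this step lies inside that span. The class's median added to the barrier at B3LYP/def2-SVP estimates the barrier at B3LYP-D3(BJ)/def2-SVP for a next step computed alike, 1.6 kcal/mol being the allowance: in the class itself that held for eight of ten or more of the steps. With nothing added this step's barriers at B3LYP/def2-SVP and at B3LYP-D3(BJ)/def2-SVP lie 2.7 kcal/mol apart; adding the median gives 24.8 kcal/mol and leaves 0.2 kcal/mol: within the allowance. The 99 steps counted include this step.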